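In `Br[c:6]1[cH:5][cH:8]o[cH:4]1` the ring is a furan of five atoms: C4 and C8 flank the ring oxygen, C6 bears the bromine, and C5 carries hydrogen. In `CN(C)/[CH:7]=[CH:9]/C#N` the dimethylamino group stands on C7 and the cyano group on C9. The product `CN(C)[C@@H:7]1[C@@H:9](C#N)[C@H:8]2[CH:5]=[C:6](Br)[C@@H:4]1O2` shows what must happen. C8-C9 forms and C4-C7 forms, C8-C5 and C6-C4 each drop to a single bond, C5-C6 rises to a double bond, and C9-C7 drops to a single bond. At the transition state the reacting atoms form a ring of six atoms, in the endo arrangement. How high is the barrier of this one saddle point, and in how many ways can it be quoted? A convention comes before any value: unless something else is named, an energy here is an electronic energy at ωB97M-V/def2-TZVP on geometries from B3LYP-D3(BJ)/def2-SVP in the gas phase, and a barrier is counted from the separated molecules. Under this convention the calculation finds a 28.3 kcal/mol barrier in electronic energy above the separated molecules at ωB97M-V/def2-TZVP//B3LYP-D3(BJ)/def2-SVP in the gas phase. What happens when the kind of energy is changed? Zero-point energy is the vibrational energy that a molecule keeps even in its lowest vibrational state. With it included, the saddle point stands at a 29.2 kcal/mol barrier in electronic energy with zero-point energy above the separated molecules at ωB97M-V/def2-TZVP//B3LYP-D3(BJ)/def2-SVP in the gas phase. The thermal terms of the enthalpy come next, and the computed value is a 28.5 kcal/mol barrier in enthalpy above the separated molecules at ωB97M-V/def2-TZVP//B3LYP-D3(BJ)/def2-SVP in the gas phase. The step to free energy is the next one, and going from electronic energy to free energy (harmonic, 1 atm) at B3LYP-D3(BJ)/def2-SVP in the gas phase raises the barrier, counted from the separated molecules, by 14.4 kcal/mol. The harmonic treatment yields a 42.7 kcal/mol barrier in free energy (harmonic, 1 atm) above the separated molecules at ωB97M-V/def2-TZVP//B3LYP-D3(BJ)/def2-SVP in the gas phase. With the low modes treated after Grimme, the same climb comes out as a 43.6 kcal/mol barrier in free energy (low modes after Grimme, 1 atm) above the separated molecules at ωB97M-V/def2-TZVP//B3LYP-D3(BJ)/def2-SVP in the gas phase. A change of the standard state leaves a 41.7 kcal/mol barrier in free energy (low modes after Grimme, 1 M) above the separated molecules at ωB97M-V/def2-TZVP//B3LYP-D3(BJ)/def2-SVP in the gas phase. From where is the barrier counted? With the second starting point, the optimised structures give a 34.6 kcal/mol barrier in electronic energy above the complex of the two partners at ωB97M-V/def2-TZVP//B3LYP-D3(BJ)/def2-SVP in the gas phase. In free energy the corresponding figure is a 37.0 kcal/mol barrier in free energy (low modes after Grimme, 1 atm) above the complex of the two partners at ωB97M-V/def2-TZVP//B3LYP-D3(BJ)/def2-SVP in the gas phase. How far apart do the two zeros lie at the level of the geometries? There, counted from the complex of the two partners the barrier in electronic energy at B3LYP-D3(BJ)/def2-SVP in the gas phase is 8.1 kcal/mol higher than counted from the separated molecules. One caution: in a basis of this size each partner borrows the other's basis functions once the two are close, which lowers the complex and the transition state by a few kcal/mol against the separated molecules (basis-set superposition).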